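Drawn with labels, the 2-furyl member is `C[N+:6](=[CH2:10])[C-:8](c1ccco1)[CH:2]=[C:1](C)[CH3:5]>>C[N:6]([CH3:10])/[C:8](c1ccco1)=[CH:2]\[C:1](C)=[CH2:5]` and the ethyl member is `CC[C-:8]([N+:6](C)=[CH2:10])[CH:2]=[C:1](C)[CH3:5]>>CC/[C:8]([N:6](C)[CH3:10])=[CH:2]/[C:1](C)=[CH2:5]`. One class holds both reactions shown: taken from left to right as drawn, either one is a [1,6] shift of hydrogen from a methyl group, cis to the dipole on the far carbon of the vinyl group, to the methylene end of a vinyl azomethine ylide, giving an N-methyl-1-aminodiene.

In both reactions, the same named atoms make up the reacting framework, and one account of its bonds serves for the 2-furyl member and the ethyl member. On the left-hand side of each stands a vinyl azomethine ylide: N6 bears a methyl group, a positive charge and a double bond to the methylene carbon C10; C8 bears a negative charge and is joined to N6 and C2; C2 is doubly bonded to C1, and C1 carries two methyl groups, one of which is C5 with H5 on it. On the right-hand side of each stands an uncharged aminodiene, with C10 as a methyl group on N6. The H5-C10 bond forms and the H5-C5 bond breaks. N6-C10 drops to a single bond, C1-C2 drops to a single bond, C2-C8 rises to a double bond and C5-C1 rises to a double bond.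

One group differs: the substituent on C8 is a furan ring, joined through its carbon next to oxygen, in the 2-furyl member and an ethyl group in the ethyl member. It stands on C8 on both sides, on the charged carbon at the left and on a doubly bonded carbon at the right. C8 is two bonds from C10, by way of N6, and three bonds from C5, by way of C2 and C1.

Which member has the lower, that is the more negative, reaction energy is said only for differences above 1.0 kcal/mol; at neither level is a structure relaxed again: reactants and products stand as optimised at B3LYP-D3(BJ)/def2-SVP; one definition serves both members: right-hand side less left-hand side, taken between the reactant and the product, each at its lowest located minimum; what is compared throughout is the electronic reaction energy in the gas phase. At M06-2X/def2-TZVP the reaction energy of the 2-furyl member is -19.5 kcal/mol and that of the ethyl member -23.1 kcal/mol, so that the ethyl member lies 3.6 kcal/mol lower. The 2-furyl member's reaction energy at ωB97M-V/def2-TZVP amounts to -21.6 kcal/mol, the ethyl member's to -25.0 kcal/mol: a difference of 3.4 kcal/mol, and the ethyl member lies lower. The difference, the ethyl member's reaction energy less the 2-furyl member's, is what a formal exchange would cost or give: the ethyl member's reaction forwards together with the 2-furyl member's backwards. As the level changes, the 2-furyl member's reaction energy shifts by -2.1 kcal/mol, the ethyl member's by -1.9 kcal/mol; the difference between the two changes by 0.2 kcal/mol, from -3.6 kcal/mol to -3.4 kcal/mol. Within the class (58 counted pairs from 63 reactions), by size, reaction energies shift by 1.4 kcal/mol in the median and differences change by 0.5 kcal/mol; eight in ten differences change by no more than 1.1 kcal/mol; of 51 pairs with a lower member at M06-2X/def2-TZVP, that member is still the lower at ωB97M-V/def2-TZVP in 49, the other one in none, and the call is too close in 2; the pairs counted for the class include this pair. For one more pair from the class, no correction is applied: the difference at M06-2X/def2-TZVP is taken over at ωB97M-V/def2-TZVP, and eight times out of ten that misses by 1.1 kcal/mol or less; the ranking is kept in 49 of 51 ranked pairs; single reaction energies are shifted at least twice as much, 1.4 kcal/mol against 0.5 kcal/mol in the median; the accuracy of either level is not what these counts test. In this pair the difference changes by 0.2 kcal/mol, within the rule's 1.1 kcal/mol; at M06-2X/def2-TZVP as at ωB97M-V/def2-TZVP, the lower reaction energy belongs to the ethyl member.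

How often such an estimate holds was counted on some computed cases of the class; for further cases it may hold less often.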